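How do this azide and this alkene end up in one ring, and how high is the climb on the way there?

Let us begin at the reactant end of the path and read the two structures with care. The step as drawn is `COC(=O)[N:8]=[N+:3]=[N-:6].C1CC1[CH:4]=[CH2:5]>>COC(=O)[N:8]1[N:3]=[N:6][C@H:4](C2CC2)[CH2:5]1`. Take the azide on the left, atom by atom. N8 carries the ester group, N3 is the middle nitrogen with the formal positive charge, and N6 is the terminal nitrogen with the formal negative charge. In the alkene, C4 carries the cyclopropyl ring, C5 is the methylene end, and C5-C4 is the double bond.

Now look at the right-hand side. The product holds a new ring of five atoms. Walk round it and you meet N8, N3, N6, C4 and C5. The ester group still stands on N8, the cyclopropyl ring still stands on C4, and both formal charges are gone. Set the two sides next to each other and you can list the changes in the drawing. Two new bonds are needed: N8-C5 forms and N6-C4 forms. C5-C4 drops to a single bond, and N8-N3 drops to a single bond too.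

As drawn, from left to right, this step is a 1,3-dipolar cycloaddition of an azide to an alkene.

Two conventions come in here. Unless something else is named, an energy here is an electronic energy at B3LYP-D3(BJ)/def2-SVP in the gas phase and a barrier is counted from the complex of the two partners. By bond order is meant the Wiberg bond order in the IAO basis, by charge the IAO charge.

Keep your eye on the pairs that must join, N8 with C5 and N6 with C4. For these pairs, the point at 1% of the stretch of the path in which the bonds change has an electronic energy at B3LYP-D3(BJ)/def2-SVP in the gas phase of 12.4 kcal/mol above the complex of the two partners, with 2.51 Å for N8-C5 (bond order 0.05), 2.73 Å for N6-C4 (0.05).

Where does the transition state lie? The transition state is reached at 46% of the stretch of the path in which the bonds change. And how far have the two forming bonds come there? At the transition state the two forming bonds stand, on average, at 34% of their change in bond order; under 40% counts as early and over 60% as late, so it is early; the per cent of the stretch measures something else, the place on the way. How high does that put it? The calculation puts the climb at a 21.0 kcal/mol barrier above the complex of the two partners, in electronic energy at B3LYP-D3(BJ)/def2-SVP in the gas phase. Beside it stands a 26.5 kcal/mol barrier above the complex of the two partners, in electronic energy at ωB97M-V/def2-TZVP//B3LYP-D3(BJ)/def2-SVP in the gas phase. The path runs in one stage.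

Go on along the path and look again at N8 with C5 and N6 with C4. For them, the point at 76% of the stretch of the path in which the bonds change has an electronic energy at B3LYP-D3(BJ)/def2-SVP in the gas phase of 9.5 kcal/mol above the complex of the two partners, with 1.82 Å for N8-C5 (bond order 0.71), 1.81 Å for N6-C4 (0.73). The point at 76% of that stretch is not the path's end: its energy stands 30.9 kcal/mol above the minimum at the product end of the path. The calculation gives a -21.4 kcal/mol reaction energy between the minima at the two ends of the path, in electronic energy at B3LYP-D3(BJ)/def2-SVP in the gas phase.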